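Start with the groups on the reacting atoms, and read them off the step as drawn: `[H]/[N:3]=[C:8](\N)[CH2:2][CH2:6][CH:7](C)C>>N[C:8]([NH2:3])=[CH2:2].C[C:7](C)=[CH2:6]`. What is called its class here: steps of two public data sets, computed anew, whose bonds form, break and change in order between the same elements and in the same pattern as this one's.

What do you see at C8? It carries an amino group, a double bond to N3 and a single bond to C2, and N3 bears one hydrogen of its own. The reactant, `[H]/[N:3]=[C:8](\N)[CH2:2][CH2:6][CH:7](C)C`, is an amidine with a saturated carbon chain on C8. Walk along that chain with me. C2 and C6 are both methylene groups, with nothing on them beyond their hydrogens. C7 is the branch point: it bears two methyl groups and one hydrogen, H7. You find no formal charge on any atom on either side of the arrow.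

Which atoms react? Six of them: N3, C8, C2, C6, C7 and H7, and at the transition state they form a ring of six atoms. The amino group on C8 and the two methyl groups on C7 keep all their bonds.

Now the bonds. What happens to H7? It passes from carbon to nitrogen: C7-H7 breaks and N3-H7 forms. What happens to the chain? C6-C2 breaks, and one molecule becomes two. So two bonds break, one forms, and three other bonds change order. C8-N3 drops to a single bond, and C8-C2 rises to a double bond. C7-C6 rises to a double bond as well.

What do you have on the right of the arrow? `[CH2:2]=[C:8](N)[NH2:3]` is an ethene whose carbon C8 now bears two amino groups, N3 having taken up H7, and whose other end, C2, is a methylene end. `[CH2:6]=[C:7](C)C` is isobutene, with C6 as its methylene end and the two methyl groups on C7.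

On geometries from B3LYP-D3(BJ)/def2-SVP throughout: electronic energies in the gas phase, with barriers from the minimum at the reactant end of the path. This step's barrier is 56.9 kcal/mol at B3LYP/def2-SVP and 56.1 kcal/mol at B3LYP-D3(BJ)/def2-SVP: it moves by -0.8 kcal/mol. For that change the class's median is -0.8 kcal/mol over 41 steps computed alike; eight of ten lie between -1.3 kcal/mol and -0.3 kcal/mol; this step lies inside that span. For a next step of this class computed alike: add the class's median to the barrier at B3LYP/def2-SVP and allow for 0.5 kcal/mol: in eight of ten or more of these steps the sum lay that near the barrier at B3LYP-D3(BJ)/def2-SVP. For this step the sum is 56.1 kcal/mol and the barrier at B3LYP-D3(BJ)/def2-SVP 56.1 kcal/mol: 0.0 kcal/mol apart, within the allowance; with nothing added the two barriers lie 0.8 kcal/mol apart; this step is one of the 41 steps counted.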